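At the reactant end of the path stand two partners, the dipole `C[N+:1](=[CH2:2])[N-:7]C(=O)C(F)(F)F` and the alkene `CO[C:9](C)=[CH2:6]`. Nothing joins them yet: C2 and C9 belong to different molecules, and so do N7 and C6. In the dipole, N1 is the middle atom, with C2 and N7 as the two termini. N1 bears a methyl group and the positive formal charge; it is double-bonded to the methylene carbon C2 and single-bonded to N7. N7 bears the negative formal charge and a trifluoroacetyl group. In the alkene, C9 carries a methoxy group and a methyl group and is double-bonded to the methylene carbon C6. The whole change as drawn is `C[N+:1](=[CH2:2])[N-:7]C(=O)C(F)(F)F.CO[C:9](C)=[CH2:6]>>CO[C@:9]1(C)[CH2:2][N:1](C)[N:7](C(=O)C(F)(F)F)[CH2:6]1`. As drawn, from left to right, this step is a 1,3-dipolar cycloaddition of an azomethine imine to an alkene.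

Two bonds form, C2-C9 and N7-C6. The labels fix the connection: the methylene carbon of the dipole, C2, meets the substituted alkene carbon C9, and the negatively charged nitrogen N7 meets the methylene carbon C6. C2-N1 drops to a single bond, and C9-C6 drops to a single bond. On the product side, C9 keeps its methoxy and methyl groups, and C2 and C6 link it to N1 and N7. The drawn product holds a five-membered ring with two adjacent nitrogens and carries no formal charge.

The path has a single stage. For the numbers along the way, the level is B3LYP-D3(BJ)/def2-SVP in the gas phase and the energies are given in electronic energy, unless something else is named; a barrier is counted from the complex of the two partners. The bond orders are of Wiberg's kind, in the IAO basis and the charges are IAO charges. The distances to watch are those of C2-C9 and N7-C6. At 24% of the stretch of the path in which the bonds change the electronic energy at B3LYP-D3(BJ)/def2-SVP in the gas phase is 14.6 kcal/mol above the complex of the two partners, with C2-C9 at 2.45 Å (bond order 0.14), N7-C6 at 2.40 Å (0.12).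

Where does the transition state lie on this stretch? The transition state comes at 46% of the stretch of the path in which the bonds change. How far have the bond changes come there? Judged by how far the bond changes have come at the transition state, 37% on average (under 40% early, over 60% late), the transition state is early; the per cent of the stretch says where it lies on the way, which is another measure. How high does the transition state stand? The calculation gives a barrier in electronic energy above the complex of the two partners at B3LYP-D3(BJ)/def2-SVP in the gas phase that comes to 19.1 kcal/mol. The same geometry carries a barrier in electronic energy above the complex of the two partners at ωB97M-V/def2-TZVP//B3LYP-D3(BJ)/def2-SVP in the gas phase that comes to 23.0 kcal/mol.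

The next stop is again at C2-C9 and N7-C6. At 75% of the stretch of the path in which the bonds change the electronic energy at B3LYP-D3(BJ)/def2-SVP in the gas phase is 4.5 kcal/mol above the complex of the two partners, with C2-C9 at 1.73 Å (bond order 0.82), N7-C6 at 1.93 Å (0.69). The point at 75% of that stretch is not the path's end: its energy stands 34.9 kcal/mol above the minimum at the product end of the path. The step has a reaction energy of -30.4 kcal/mol in electronic energy between the minima at the two ends of the path at B3LYP-D3(BJ)/def2-SVP in the gas phase.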